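`CC(C)(c1ccco1)[C:1]#[CH:9].C1CO[BH:7]O1`

Exam question: how high is the barrier of the step below at each of four levels of theory, all taken on the same set of optimised structures, and what does each change of level do to that barrier?

The alkyne carbon C1 is joined to a quaternary carbon that carries two methyl groups and a furan ring. The other alkyne carbon, C9, is a terminal carbon with one hydrogen. Boron B7 sits in a five-membered ring, between two oxygens linked by two methylene groups, and it carries the hydrogen H7. The step as drawn is `CC(C)(c1ccco1)[C:1]#[CH:9].C1CO[BH:7]O1>>CC(C)(c1ccco1)[C:1](=[CH2:9])[B:7]1OCCO1`.

As drawn, from left to right, this step is a hydroboration of an alkyne by a free monomeric borane, boron and hydrogen adding to one side over four centres.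

Two bonds form and one breaks: C1-B7 forms, C9-H7 forms and B7-H7 breaks. The triple bond of the alkyne is drawn as a double bond in the product, with boron on C1 and the new hydrogen on C9.

The saddle point and the minima on both sides were optimised at B3LYP-D3(BJ)/def2-SVP, and each of the other levels is a single point on those geometries. Here the level is B3LYP-D3(BJ)/def2-SVP in the gas phase, energies are told in electronic energy and a barrier is measured from the separated molecules, save where something else is named. What does each single point do to the barrier? How high is the barrier at each level? And what energy separates the two sides of the equation?

Take the shifts in turn. For the first of the three other levels, set against B3LYP-D3(BJ)/def2-SVP, M06-2X/def2-TZVP//B3LYP-D3(BJ)/def2-SVP raises the barrier, counted from the separated molecules, by 4.8 kcal/mol; both barriers are in electronic energy in the gas phase. For the second, set against B3LYP-D3(BJ)/def2-SVP, PBE0-D3(BJ)/def2-TZVP//B3LYP-D3(BJ)/def2-SVP moves the barrier, counted from the separated molecules, by 0.1 kcal/mol: the two values count as about the same; both barriers are in electronic energy in the gas phase. For the third, set against B3LYP-D3(BJ)/def2-SVP, ωB97X-D/def2-SVP//B3LYP-D3(BJ)/def2-SVP lowers the barrier, counted from the separated molecules, by 1.7 kcal/mol; both barriers are in electronic energy in the gas phase.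

Now the barriers themselves, in the same order of levels. The saddle point on the geometry's own level stands at a 29.6 kcal/mol barrier in electronic energy above the separated molecules at B3LYP-D3(BJ)/def2-SVP in the gas phase. The first single point returns a 34.4 kcal/mol barrier in electronic energy above the separated molecules at M06-2X/def2-TZVP//B3LYP-D3(BJ)/def2-SVP in the gas phase. The second gives a 29.5 kcal/mol barrier in electronic energy above the separated molecules at PBE0-D3(BJ)/def2-TZVP//B3LYP-D3(BJ)/def2-SVP in the gas phase. The third comes out at a 27.9 kcal/mol barrier in electronic energy above the separated molecules at ωB97X-D/def2-SVP//B3LYP-D3(BJ)/def2-SVP in the gas phase.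

The product side of the equation remains. The geometry's own level assigns the step a reaction energy of -52.0 kcal/mol in electronic energy between the separate, relaxed molecules of the two sides at B3LYP-D3(BJ)/def2-SVP in the gas phase. The first single point returns a reaction energy of -45.8 kcal/mol in electronic energy between the separate, relaxed molecules of the two sides at M06-2X/def2-TZVP//B3LYP-D3(BJ)/def2-SVP in the gas phase. The second gives a reaction energy of -51.5 kcal/mol in electronic energy between the separate, relaxed molecules of the two sides at PBE0-D3(BJ)/def2-TZVP//B3LYP-D3(BJ)/def2-SVP in the gas phase. The third closes the series with a reaction energy of -53.7 kcal/mol in electronic energy between the separate, relaxed molecules of the two sides at ωB97X-D/def2-SVP//B3LYP-D3(BJ)/def2-SVP in the gas phase.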